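In `CCOC(=O)[C:1]1=[CH:9][S:5][C:2](C)(C)[CH:6]=[CH:3]1>>CCOC(=O)/[C:1]([CH:9]=[S:5])=[CH:3]/[CH:6]=[C:2](C)C`, S5-C2 breaks, S5-C9 rises to a double bond, C2-C6 rises to a double bond, C3-C1 rises to a double bond, C1-C9 drops to a single bond and C6-C3 drops to a single bond. As drawn, from left to right, this step is a six-electron ring opening of a 2H-thiopyran, in which the bond from sulfur to the saturated ring carbon breaks, to an open-chain thiocarbonyl compound with a cis middle double bond. The reactant has a six-membered ring, running C1, C9, S5, C2, C6, C3 and back to C1, with sulfur as its one heteroatom. S5 stands between C9 and C2. C2 is the saturated ring carbon and bears two methyl groups. C1 bears the ethyl ester group through the ester's carbonyl carbon, while C9, C6 and C3 each carry one hydrogen. The product has no ring. S5 is now a terminal thiocarbonyl sulfur, bonded to C9 alone, and the thiocarbonyl group stands as a branch on C1, next to the ester group. C2 is now the end of the open chain, an alkene carbon with its two methyl groups.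

Gas phase, electronic energies, barriers from the reactant at its lowest located minimum; the geometries come from B3LYP-D3(BJ)/def2-SVP. The barrier of this step: 23.2 kcal/mol at B3LYP-D3(BJ)/def2-SVP; 30.9 kcal/mol at ωB97M-V/def2-TZVP; the move, +7.7 kcal/mol. For that change the class's median is +8.0 kcal/mol over 290 steps computed alike; eight of ten lie between +7.2 kcal/mol and +8.5 kcal/mol; this step lies inside that span. For a next step computed alike expect the barrier at ωB97M-V/def2-TZVP within 0.8 kcal/mol of its barrier at B3LYP-D3(BJ)/def2-SVP plus the class's median: in eight of ten cases or more a counted step stayed within the allowance. Taken as it is, this step's barrier at B3LYP-D3(BJ)/def2-SVP misses the one at ωB97M-V/def2-TZVP by 7.7 kcal/mol; the class's median added gives a sum of 31.2 kcal/mol, 0.3 kcal/mol away: within the allowance. This step is one of the 290 steps counted.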